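Swap one group on an alkyne: which of the two new bonds at the transition state goes along with the barrier? Let's work it out together. Here is the reaction, drawn for the 2-pyridyl member: `c1ccc([N+:6](=[CH2:8])[O-:4])cc1.c1ccc([C:9]#[CH:3])nc1>>c1ccc([N:6]2[CH2:8][C:9](c3ccccn3)=[CH:3][O:4]2)cc1`. What do you see? On one side stands `[CH2:8]=[N+:6]([O-:4])c1ccccc1`, where C8 is doubly bonded to N6, and O4 and a phenyl ring both sit on N6. Its partner is `[CH:3]#[C:9]c1ccccn1`, with a triple bond between C9 and C3, the 2-pyridyl group on C9 and a hydrogen on C3. Two bonds form, C8-C9 and O4-C3, and a ring of five atoms closes, holding N6, C8, C9, C3 and O4.

Now the one change. In the other member the partner is `[CH:3]#[C:9]B(OC)OC`: the dimethoxyboryl group stands on C9, and everything else stays as it was. Where does the change sit, then? Directly on C9, an atom that gains a bond. C3 gains a bond too, and the group is one atom away from it. What happens to the barrier? And at which new bond do the two transition states differ?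

You need energies now. Unless something else is named, an energy here is an electronic energy at ωB97M-V/def2-TZVP on geometries from B3LYP-D3(BJ)/def2-SVP in the gas phase and a barrier is counted from the separated molecules. Going from the dimethoxyboryl member to the 2-pyridyl member raises the barrier in electronic energy above the separated molecules at ωB97M-V/def2-TZVP//B3LYP-D3(BJ)/def2-SVP in the gas phase by 1.3 kcal/mol, from 6.3 kcal/mol to 7.6 kcal/mol.

Next, look inside each transition state. Begin at C9, the atom that carries the group. How long is the forming C8-C9 contact? C8-C9 at the transition state of the dimethoxyboryl member, 2.27 Å, is longer than that bond at the transition state of the 2-pyridyl member, 2.22 Å. How far has that bond come? You need a definition here: bond orders are Wiberg bond orders in the IAO basis, at B3LYP-D3(BJ)/def2-SVP. The share of its change in bond order that C8-C9 has made at the transition state of the dimethoxyboryl member, 29%, and that at the transition state of the 2-pyridyl member, 30%, are about the same.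

Now cross to the other end of the triple bond. How long is O4-C3? O4-C3 at the transition state of the 2-pyridyl member, 2.17 Å, is longer than that bond at the transition state of the dimethoxyboryl member, 1.99 Å. And how far has it come? The share of its change in bond order that O4-C3 has made at the transition state of the 2-pyridyl member, 26%, is smaller than that at the transition state of the dimethoxyboryl member, 33%.

Take each member by itself: which of its two new bonds has come further? At the transition state of the dimethoxyboryl member, O4-C3 and C8-C9 are about equally far along, and C8-C9 and O4-C3 are about equally far along at the transition state of the 2-pyridyl member. Where on the path do the two saddle points stand? The transition state is early in both members. And where does the step end? The reaction energy in electronic energy between the separate, relaxed molecules of the two sides at ωB97M-V/def2-TZVP//B3LYP-D3(BJ)/def2-SVP in the gas phase for the dimethoxyboryl member, -51.2 kcal/mol, is higher than that for the 2-pyridyl member, -57.3 kcal/mol.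

Back to the question you began with. Does the O4-C3 distance at the transition state go along with the barrier?

In this pair the lower barrier in electronic energy above the separated molecules at ωB97M-V/def2-TZVP//B3LYP-D3(BJ)/def2-SVP in the gas phase goes with the shorter O4-C3 distance at the transition state.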